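Start with what the forecaster could see, and what not. It had the two drawn molecules, the list of bonds that change, and the kind of number that was wanted. It had no energy, no length, no bond order from any calculation. You are in the same position for the next few minutes, so look at the drawings with me.

To fix the names, partner A is `[CH2:3]=[C:7]1CC[C:1]1=[CH2:2]`, which bears C1, C2, C3 and C7, and partner B is `[CH2:9]=[CH:4]C(=O)OC`, which bears C4 and C9. In partner A a four-membered ring carries two methylene groups outside the ring, C2 on C1 and C3 on C7, and C1 is joined directly to C7. In partner B the carbon C4 bears the methyl ester group, while C9 is a plain methylene end. What has to happen? C3-C9 forms and C2-C4 forms, so a six-membered ring closes onto the small one. In the drawn product C3-C7 drops to a single bond, C1-C2 drops to a single bond, C9-C4 drops to a single bond, and C7-C1 rises to a double bond.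

Now the reasoning from the structures alone. The forecaster reasoned that the small ring locks the two methylene groups in the arrangement needed for ring closure, so that no price would be paid for turning the diene into shape. It expected this to make partner A unusually reactive. The forecaster thought that the ester group pulls electron density out of the alkene of partner B, and that C9 should be the more electrophilic end. From this it expected an unequal pair of new bonds, with the contact at C9 the shorter one and the contact at the ester-bearing C4 the longer one. For the barrier, the forecaster argued that a plain diene with a simple ester partner would set the starting figure, that the locked shape should bring it down, and that the fused cyclobutene in the product should give some of this back. The forecaster pictured long new bonds and reactants hardly distorted, and it concluded that the saddle point would come early.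

That is all one can do by eye. What does the optimised saddle point look like? Its reacting atoms form a ring of six, in the exo shape, with the ester carbonyl group s-cis to the reacting double bond beside it, and the saddle point carries a single imaginary frequency of 461i cm-1. Take the bond at the unsubstituted end of partner B: the structure has C3-C9 at 2.07 Å at the transition state. On this distance, the forecast of 2.15 Å for C3-C9 was 0.08 Å too long, which counts as a hit. And the bond at the ester-bearing carbon? There you find C2-C4 at 2.43 Å. The forecast of 2.42 Å for C2-C4 was 0.01 Å too short, which counts as a hit.

How far have the bonds come at that point? A word on the bookkeeping is needed here: the charges are IAO charges and the bond orders are of Wiberg's kind, in the IAO basis, at B3LYP-D3(BJ)/def2-SVP. By that count C3-C9 has covered 46% of the way to its product bond order at the transition state, and C2-C4 has covered 29% of the way to its product bond order. Averaged, the two forming bonds have made 38% of their change in bond order on average. As to where the saddle point lies along the way, the blind forecast that the transition state would be early holds: this is an early transition state.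

You may also ask which way the electrons go. In the computed structure partner A has given up 0.12 e of charge at the transition state, and partner B has taken up 0.12 e of charge at the transition state.

That leaves the height of the climb. The convention, said once: barriers are counted from the separated molecules; unless something else is named they are given in electronic energy, in the gas phase, at ωB97M-V/def2-TZVP//B3LYP-D3(BJ)/def2-SVP. How high is it, then? The calculation finds a barrier of 17.4 kcal/mol in electronic energy above the separated molecules at ωB97M-V/def2-TZVP//B3LYP-D3(BJ)/def2-SVP in the gas phase. For this last item, the blind forecast of 15.5 kcal/mol for the barrier in electronic energy above the separated molecules at ωB97M-V/def2-TZVP//B3LYP-D3(BJ)/def2-SVP in the gas phase was 1.9 kcal/mol too low, which counts as a hit.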